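`[CH:9]#[N+:4][S-:8].N#CC/[N:6]=[CH:1]/c1ccccc1`

I start with the bonds that have to be made: C9-N6 and S8-C1, in the reaction `[CH:9]#[N+:4][S-:8].N#CC/[N:6]=[CH:1]/c1ccccc1>>N#CC[N:6]1[CH:9]=[N:4][S:8][C@H:1]1c1ccccc1`. No drawn bond has to break outright. I hold on to that count. Now the partners. The nitrile sulfide `[CH:9]#[N+:4][S-:8]` is a chain of three atoms: C9, N4, S8. C9 carries one hydrogen, N4 a formal positive charge, S8 a formal negative charge. C9-N4 is drawn triple there and double in the ring. The imine `N#CC/[N:6]=[CH:1]/c1ccccc1` has N6 double-bonded to C1. C1 carries the phenyl ring. N6 carries a methylene group, and that carries the cyano group, which stays as drawn on both sides. N6-C1 drops to a single bond. C9 ends up on N6, S8 ends up on C1, and N4 stays between C9 and S8. So the two partners close a ring. The product `N#CC[N:6]1[CH:9]=[N:4][S:8][C@H:1]1c1ccccc1` has a five-membered ring and carries no formal charges. C1 is drawn there with a defined configuration.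

The step drawn here, read from left to right, is a 1,3-dipolar cycloaddition of a nitrile sulfide to an imine.

I fix my terms before I follow the path. What follows is electronic energy at B3LYP-D3(BJ)/def2-SVP in the gas phase wherever nothing else is named, with each barrier counted from the complex of the two partners. By bond order is meant the Wiberg bond order in the IAO basis, by charge the IAO charge.

I look at the two gaps that have to close, C9 to N6 and S8 to C1. 1% into the stretch of the path in which the bonds change, the electronic energy at B3LYP-D3(BJ)/def2-SVP in the gas phase stands at 4.0 kcal/mol above the complex of the two partners; C9-N6 is 2.48 Å long (bond order 0.08), S8-C1 is 3.03 Å long (0.07).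

Where does the transition state lie? The transition state lies at 17% of the stretch of the path in which the bonds change. How long are C9-N6 and S8-C1 at that point? 17% into the stretch of the path in which the bonds change, the electronic energy at B3LYP-D3(BJ)/def2-SVP in the gas phase stands at 7.6 kcal/mol above the complex of the two partners; C9-N6 is 2.03 Å long (bond order 0.34), S8-C1 is 2.89 Å long (0.19). How high is the barrier? The calculation finds a barrier in electronic energy above the complex of the two partners at B3LYP-D3(BJ)/def2-SVP in the gas phase that comes to 7.6 kcal/mol. Beside it stands a barrier in electronic energy above the complex of the two partners at ωB97M-V/def2-TZVP//B3LYP-D3(BJ)/def2-SVP in the gas phase that comes to 11.1 kcal/mol. How far have the bond changes come at the transition state? Judged by how far the bond changes have come at the transition state, 24% on average (under 40% early, over 60% late), the transition state is early; the per cent of the stretch says where it lies on the way, which is another measure. Along the path the bonds change in one stage.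

I go on along the path and turn to C9-N6 and S8-C1 once more. 99% into the stretch of the path in which the bonds change, the electronic energy at B3LYP-D3(BJ)/def2-SVP in the gas phase stands at 24.2 kcal/mol below the complex of the two partners; C9-N6 is 1.42 Å long (bond order 1.05), S8-C1 is 1.89 Å long (0.90). At 99% of that stretch the path is not yet at its end: the energy there lies 6.4 kcal/mol above the minimum at the product end of the path. The step carries a reaction energy of -30.6 kcal/mol in electronic energy between the minima at the two ends of the path at B3LYP-D3(BJ)/def2-SVP in the gas phase.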